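Study note to self, reading the groups at the reacting atoms straight off the drawing: `N/[C:4](=[CH:5]\O)[NH:1][CH2:7][CH2:9]N>>N/[C:4]([C@@H:5](O)[CH2:9]N)=[NH+:1]/[CH2-:7]`.

The steps classed with this one are steps that start from one molecule, taken from a public data set and computed anew; they share one pattern of bonds with it: a carbon-carbon bond forms, a carbon-carbon bond breaks, a carbon-nitrogen single bond becomes a double bond and a carbon-carbon double bond becomes a single bond. The sorting looks at the changing bonds and at which of them share an atom, at nothing beyond in the molecule; the members hold up to 9 non-hydrogen atoms.

The reactant is an open chain, drawn with no formal charges. C4 carries an amino group and is joined to N1, and its double bond goes to C5. C5 bears a hydroxyl group and one hydrogen. N1 bears one hydrogen and leads into a two-carbon link: C7 is a methylene group on N1, and C9 is a methylene group joined to C7 and carrying a terminal amino group. Along the chain the atoms run C5, C4, N1, C7, C9, so the new bond joins the two ends of that five-atom stretch.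

C9-C5 forms and C7-C9 breaks, which carries C9 and its amino group from C7 over to C5. C4-C5 drops to a single bond, and the double bond at C4 now runs to N1. In the product, C5 is a stereocentre bearing the hydroxyl group, a hydrogen, C4 and C9, drawn with one defined configuration. N1 carries a formal positive charge, and C7 is a methylene end on N1 with a formal negative charge.

Barriers from the minimum at the reactant end of the path, in electronic energy, in the gas phase, on geometries optimised at B3LYP-D3(BJ)/def2-SVP. -1.2 kcal/mol: by so much this step's barrier moves from B3LYP/def2-SVP, 70.5 kcal/mol, to B3LYP-D3(BJ)/def2-SVP, 69.3 kcal/mol. Of its class 38 steps are computed alike: for them that move has a median of -1.1 kcal/mol, and eight of ten lie between -2.3 kcal/mol and +0.2 kcal/mol: this step lies inside that span. Here the allowance outweighs the class's median move, -1.1 kcal/mol; take the barrier at B3LYP/def2-SVP of a next step computed alike and add the median of its class; the barrier at B3LYP-D3(BJ)/def2-SVP should lie within 1.3 kcal/mol of that: of the steps counted, eight of ten or more bear that out. Left as it stands, this step's 70.5 kcal/mol at B3LYP/def2-SVP lies 1.2 kcal/mol from its barrier at B3LYP-D3(BJ)/def2-SVP; the class's median added gives a sum of 69.4 kcal/mol, 0.1 kcal/mol away: within the allowance. The 38 steps counted include this step. This step's barrier is better taken from ωB97M-V/def2-TZVP, which on the same geometries gives 78.8 kcal/mol.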